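Which bonds have to be made, and between which atoms, in `C/[CH:7]=[N+:5](/C)[O-:8].C/[CH:9]=[N:2]/C>>C[C@@H:7]1[N:5](C)[O:8][N:2](C)[C@@H:9]1C`?

As drawn, from left to right, this step is a 1,3-dipolar cycloaddition of a nitrone to an imine. This way round is one of two ways in which these two partners could add; calculation alone does not settle which way such partners take in an experiment.

Two bonds form: C7-C9 joins the carbon of the nitrone to the carbon of the imine, and O8-N2 joins the oxygen of the nitrone to the nitrogen of the imine.

What stands at these atoms? In the nitrone, C7 bears a methyl group and a hydrogen; N5 bears a methyl group and the formal positive charge, and O8 the formal negative charge. In the imine, C9 bears a methyl group and a hydrogen, and N2 a methyl group.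

What becomes of the double bonds? C7-N5 drops to a single bond, and C9-N2 drops to a single bond.

What is the product? It is an uncharged five-membered ring of C7, N5, O8, N2 and C9, with stereocentres at C7 and C9.

A barrier is counted from the separated molecules; barriers are told in electronic energy, at B3LYP-D3(BJ)/def2-SVP; a solvent model enters by single points alone, on the geometries optimised in the gas phase.

The barrier of this step is 27.4 kcal/mol in a conductor-like polarizable continuum model of acetonitrile, 26.8 kcal/mol in the SMD (solvation model based on density) continuum model of acetonitrile, and the shift is -0.6 kcal/mol.

Among the steps counted for the class, 65 in all, the shift of the barrier has -1.1 kcal/mol as its median and -1.7 kcal/mol to -0.6 kcal/mol as the span of eight in ten; this step is not one of the counted; it lies at the upper edge of that span; most steps with a note of their own were left out of such counts, and so was this one.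

Turning to a further step of this class, the estimate of the barrier in the SMD model of acetonitrile is the value in the conductor-like model of acetonitrile less 1.1 kcal/mol, the margin being 0.6 kcal/mol, the farthest that the span runs from its median; the margin speaks of the shift alone and leaves open whether either model is right; more than half of the median shift is margin here (0.6 kcal/mol of 1.1 kcal/mol): the direction carries to a further step, the size much less so.

Worked through for this step, 27.4 kcal/mol less 1.1 kcal/mol equals 26.3 kcal/mol, and the calculation in the SMD model of acetonitrile has 26.8 kcal/mol, a distance of 0.5 kcal/mol, inside the margin; had nothing been taken off, 0.6 kcal/mol would lie between the two.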